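`C[CH:8]=[C:3]=O.C1CC([CH:6]=[O:4])C1>>C[C@@H:8]1[C:3](=O)[O:4][C@@H:6]1C1CCC1`

`O=[C:3]=[CH:8]F.C1CC([CH:6]=[O:4])C1>>O=[C:3]1[C@H:8](F)[C@H:6](C2CCC2)[O:4]1`

The two reactions drawn here belong to one class: read from left to right, each is a [2+2] cycloaddition of a ketene with a carbonyl compound to a beta-lactone.

The single change between the two structures is the group on C8 of the ketene: a methyl group in the methyl member, a fluorine atom in the fluoro member. In both members C8 also bears one hydrogen and is double-bonded to C3, the central ketene carbon, which is in turn double-bonded to an oxygen atom that takes no new bond. The changed group sits directly on an atom that gains a bond. The partner is the same in both members: cyclobutanecarbaldehyde, whose carbonyl carbon C6 carries a hydrogen and a cyclobutyl group and is double-bonded to O4. In both reactions two bonds form, C8-C6 and C3-O4. No bond breaks as drawn: C8-C3 drops to a single bond, and C6-O4 drops to a single bond. Each product is a lactone with a four-membered ring that holds one ring oxygen and a carbonyl group. In that ring, C3 is the carbonyl carbon, O4 is the ring oxygen, C6 bears the cyclobutyl group, and C8 bears the methyl group in the methyl member and the fluorine atom in the fluoro member.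

All barriers here are electronic energies in the gas phase; no structure is optimised anew for either level: the geometries are those of B3LYP-D3(BJ)/def2-SVP; a gap is called only where it is larger than 1.0 kcal/mol; the zero of both barriers is the separated molecules.

At M06-2X/def2-TZVP, the methyl member has a barrier of 23.7 kcal/mol and the fluoro member one of 17.5 kcal/mol; between the two lies a gap of 6.2 kcal/mol, the fluoro member being the lower.

At ωB97M-V/def2-TZVP the calculation gives 22.6 kcal/mol for the methyl member and 17.8 kcal/mol for the fluoro member, a gap of 4.8 kcal/mol with the fluoro member as the lower.

With the change of level the methyl member's barrier moves by -1.1 kcal/mol and the fluoro member's by +0.3 kcal/mol; the fluoro member's barrier less the methyl member's makes a gap of -6.2 kcal/mol before the change and of -4.8 kcal/mol after, a move of 1.4 kcal/mol.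

Over 461 counted pairs, made of 357 reactions of this class, the same change of level moves a barrier by 1.0 kcal/mol in the median and a pair's gap by 0.2 kcal/mol, sizes without sign; eight of ten gaps move by 0.6 kcal/mol or less; counted over the 335 pairs whose gap is called at M06-2X/def2-TZVP: the same order at ωB97M-V/def2-TZVP in 322, the other order in none, too close to call in 13; the count takes in this pair too.

For a further pair of this class, the gap at M06-2X/def2-TZVP carries over to ωB97M-V/def2-TZVP as it is, within 0.6 kcal/mol in eight cases of ten; against a gap's 0.2 kcal/mol, a barrier's own median move is 1.0 kcal/mol: twice as much or more; these numbers are on the change of level alone, not on how true either level is.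

With 1.4 kcal/mol, the move of this pair's gap lies beyond the allowance of 0.6 kcal/mol; the pair's order holds: the fluoro member has the lower barrier at M06-2X/def2-TZVP and at ωB97M-V/def2-TZVP.

How often such an estimate holds was counted on some computed cases of the class; for further cases it may hold less often.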